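Start with what is drawn. The hydrogen member: `C[C@@:8]12CC[C@@H:5]([CH:1]=[N:6]1)[N:3]=[N:9]2>>C[C:8]1=[N:6][CH:1]=[CH:5]CC1.[N:3]#[N:9]`. The nitro member: `C[C@@:8]12C[C@@H]([N+](=O)[O-])[C@@H:5]([CH:1]=[N:6]1)[N:3]=[N:9]2>>C[C:8]1=[N:6][CH:1]=[CH:5][C@H]([N+](=O)[O-])C1.[N:3]#[N:9]`. In both, C8 carries a methyl group and is bonded to N9 and N6. C5 carries a hydrogen and is bonded to N3, C1 and a ring carbon. N3 and N9 make up the azo bridge, and C1 and N6 make up the imine. C8-N9 and N3-C5 break, N3-N9 rises to a triple bond, and molecular nitrogen leaves. In the drawn ring that stays behind, C8-N6 rises to a double bond, C5-C1 rises to a double bond and C1-N6 drops to a single bond.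

The one change: a hydrogen is swapped for a nitro group on the ring carbon next to C5. That carbon neither gains nor loses a bond as drawn.

The forecaster reasoned that the nitro group would act on C5 only indirectly. It pictured C5 flattening as N3-C5 stretches. The carbon-nitro bond should overlap with the developing p orbital at C5 and give a small stabilization. The inductive pull of the nitro group should oppose this, and the forecaster judged that the two effects would largely cancel. The flattening of the ring should also favour the nitro member. The forecaster concluded that the nitro member would have the lower barrier by a small margin.

The level is ωB97M-V/def2-TZVP//B3LYP-D3(BJ)/def2-SVP in the gas phase and the energies are given in electronic energy, unless something else is named; a barrier is counted from the reactant at its lowest located minimum. The blind forecast that the nitro member would have the lower barrier holds: the barrier in electronic energy above the reactant at its lowest located minimum at ωB97M-V/def2-TZVP//B3LYP-D3(BJ)/def2-SVP in the gas phase for the nitro member, 9.7 kcal/mol, is lower than that for the hydrogen member, 10.8 kcal/mol. The blind forecast of 1.2 kcal/mol for the gap by which the nitro member would lie below the other, both barriers taken in electronic energy above the reactant at its lowest located minimum at ωB97M-V/def2-TZVP//B3LYP-D3(BJ)/def2-SVP in the gas phase, came out 0.1 kcal/mol too large, which counts as a hit. In the calculation, the barrier in electronic energy above the reactant at its lowest located minimum at ωB97M-V/def2-TZVP//B3LYP-D3(BJ)/def2-SVP in the gas phase of the nitro member lies 1.1 kcal/mol below that of the hydrogen member.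

Now the saddle points. The nitro group stands next to C5. N3-C5 is the bond to ask about, then C8-N9. Start with the lengths. C8-N9 at the transition state of the hydrogen member, 1.81 Å, and N3-C5, 1.84 Å, are about the same. C8-N9 at the transition state of the nitro member, 1.78 Å, is shorter than N3-C5, 1.83 Å.

Progress along each bond needs a scale: the bond orders are of Wiberg's kind, in the IAO basis, at B3LYP-D3(BJ)/def2-SVP. At the transition state of the hydrogen member, N3-C5 and C8-N9 are about equally far along. N3-C5 and C8-N9 are about equally far along at the transition state of the nitro member. The two members are about the same in the C8-N9 distance, the N3-C5 distance, the mean share of their change in bond order that the two breaking bonds have made and the synchronicity, all at the transition state. As for the place on the path, the transition state is early in both members.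

Now the far end of the step, with nitrogen gone and the six-membered ring left behind. The reaction energy in electronic energy between the separate, relaxed molecules of the two sides at ωB97M-V/def2-TZVP//B3LYP-D3(BJ)/def2-SVP in the gas phase for the nitro member, -37.3 kcal/mol, is lower than that for the hydrogen member, -34.3 kcal/mol.

One check on the geometry's own level: the barrier in electronic energy above the reactant at its lowest located minimum at B3LYP-D3(BJ)/def2-SVP in the gas phase for the hydrogen member, 7.1 kcal/mol, is higher than that for the nitro member, 5.9 kcal/mol.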